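What the forecaster could see was the drawing of the reaction, with its labelled atoms and the list of bonds that change. What it could not see was any number from the calculation: no energy, no distance, no charge. The reaction as drawn is `c1ccc([C:6]#[N+:3][S-:2])cc1.C[C:7](C1CC1)=[CH2:1]>>C[C@:7]1(C2CC2)[S:2][N:3]=[C:6](c2ccccc2)[CH2:1]1`. The step drawn here, read from left to right, is a 1,3-dipolar cycloaddition of a nitrile sulfide to an alkene. Partner A is `[S-:2][N+:3]#[C:6]c1ccccc1`, which bears S2, N3 and C6, and partner B is `[CH2:1]=[C:7](C)C1CC1`, which bears C1 and C7.

Read the drawing as any bench chemist reads it. In partner A a phenyl ring sits on C6, C6 is triple-bonded to N3, and N3 carries S2 at the end of the chain, with a formal plus on nitrogen and a formal minus on sulfur. In partner B, C7 carries a methyl group and a cyclopropyl ring and is double-bonded to C1, the methylene end. Two bonds form, C6-C1 and S2-C7. C1-C7 drops to a single bond, and C6-N3 is drawn double in the product. The product is a five-membered ring of sulfur, nitrogen and three carbons, with the phenyl ring on one ring carbon and the methyl and cyclopropyl groups on another.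

The forecaster reasoned that the two alkyl groups on C7 would push the larger lobe of the filled alkene orbital onto C1. It thought that the empty orbital of partner A would be concentrated on C6. The forecaster concluded that the main orbital contact should run through C6-C1, and that this bond should be the more developed one at the transition state. The forecaster expected S2-C7 to stay long, since sulfur would be a soft atom reaching for a carbon that carries a methyl and a cyclopropyl group. It guessed a value for each of the two distances, with C6-C1 the shorter. The forecaster judged that a reactive nitrile sulfide and a strongly exergonic ring closure should put the transition state early on the path. It expected both new bonds to remain well beyond their final lengths at that point. The forecaster guessed a barrier above the complex of the two partners from the same reading.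

Now to the optimised saddle point and its two new contacts. Between the two carbons the optimised structure has a C6-C1 distance of 2.22 Å at the transition state, against a C6-C1 distance of 1.52 Å at the product end of the path. The blind forecast of 2.17 Å for C6-C1 at the transition state proved 0.05 Å too short, which counts as a hit. On the sulfur side the calculation shows an S2-C7 distance of 2.90 Å, against an S2-C7 distance of 1.89 Å at the product end of the path. The blind forecast of 2.55 Å for S2-C7 at the transition state proved 0.35 Å too short.

How far have the bonds come at that point? The charges are IAO charges and the bond orders are of Wiberg's kind, in the IAO basis, at B3LYP-D3(BJ)/def2-SVP. The two new bonds carry a bond order of 0.29 for C6-C1 at the transition state and a bond order of 0.19 for S2-C7. The two drawn multiple bonds stand at a bond order of 2.12 for C6-N3 and a bond order of 1.60 for C1-C7. C6-C1 stands at 30% of its change in bond order, and S2-C7 stands at 21% of its change in bond order. On average the two forming bonds stand at 25% of their change in bond order. The blind forecast that the transition state would be early holds: the saddle point is early. The path runs in one stage.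

How much charge has crossed between the partners by then? Partner B has given up 0.04 e of charge at the transition state, and partner A has taken up 0.04 e of charge at the transition state. Sulfur itself runs from a charge of -0.11 e on S2 at the reactant end of the path to a charge of -0.02 e on S2 at the transition state.

Next, the orbitals of the two molecules before they meet. The calculation places them at the HOMO of partner A at -5.7 eV at B3LYP-D3(BJ)/def2-SVP and the LUMO of partner A at -1.9 eV at B3LYP-D3(BJ)/def2-SVP. For the other molecule the same two levels are the HOMO of partner B at -6.6 eV at B3LYP-D3(BJ)/def2-SVP and the LUMO of partner B at 0.4 eV at B3LYP-D3(BJ)/def2-SVP. Across the two possible pairings, the gap from the HOMO of partner A to the LUMO of partner B at B3LYP-D3(BJ)/def2-SVP, 6.1 eV, is larger than the gap from the HOMO of partner B to the LUMO of partner A at B3LYP-D3(BJ)/def2-SVP, 4.7 eV.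

Then comes the energy bill, which is what a chemist planning this step wants to see. The level is ωB97M-V/def2-TZVP//B3LYP-D3(BJ)/def2-SVP in the gas phase, the energies are given in free energy (harmonic, 1 atm) and a barrier is counted from the complex of the two partners, unless something else is named. Both molecules have to change shape to reach the saddle point. The electronic distortion energy of partner B at B3LYP-D3(BJ)/def2-SVP in the gas phase, 5.9 kcal/mol, is smaller than that of partner A, 14.2 kcal/mol. The 14.2 kcal/mol of electronic energy to distort partner A, the 5.9 kcal/mol of electronic energy to distort partner B and the electronic interaction energy of -15.0 kcal/mol between them add up to the barrier of 5.1 kcal/mol in electronic energy above the separated molecules at B3LYP-D3(BJ)/def2-SVP in the gas phase.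

Across the whole step the computed result is a -36.8 kcal/mol reaction energy between the minima at the two ends of the path, in free energy (harmonic, 1 atm) at ωB97M-V/def2-TZVP//B3LYP-D3(BJ)/def2-SVP in the gas phase. Last comes the climb from the complex, with a barrier that comes to 19.5 kcal/mol above the complex of the two partners, in free energy (harmonic, 1 atm) at ωB97M-V/def2-TZVP//B3LYP-D3(BJ)/def2-SVP in the gas phase. The blind forecast of 19.0 kcal/mol for the barrier in free energy (harmonic, 1 atm) above the complex of the two partners at ωB97M-V/def2-TZVP//B3LYP-D3(BJ)/def2-SVP in the gas phase proved 0.5 kcal/mol too low, which counts as a hit.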